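`O=[c:3]1[o:8][c:6](-c2ccc(-c3cc(F)cc(F)c3)o2)[n:4][s:5]1>>O=[C:3]=[O:8].Fc1cc(F)cc(-c2ccc([C:6]#[N+:4][S-:5])o2)c1`

`O=[c:3]1[o:8][c:6](-c2ccc(Cc3ccccc3)o2)[n:4][s:5]1>>O=[C:3]=[O:8].c1ccc(Cc2ccc([C:6]#[N+:4][S-:5])o2)cc1`

Read from left to right, both reactions drawn here are of one class: each is a loss of carbon dioxide from a 1,3,4-oxathiazol-2-one to a nitrile sulfide.

Same core in both: the 3,5-difluorophenyl member and the benzyl member each start from a five-membered heterocycle that carries a furan ring. Ring walk, for later me: C3 bears the exocyclic carbonyl oxygen and is bonded to O8 and S5, O8 is bonded to C6, C6 is double-bonded to N4, and N4 is bonded to S5. The furan hangs on C6 through one of its ring carbons.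

The bond changes are identical in the two members. Two bonds break, C6-O8 and S5-C3, and no bond forms between atoms that were unbonded. C3-O8 rises to a double bond. C3 and its two oxygens are then carbon dioxide. C6-N4 is drawn as a triple bond in the product, N4 has a formal positive charge, and S5, at the end of the chain, has a formal negative charge.

The one changed group stands on the furan carbon at the far side of the furan oxygen, further off from the reacting atoms, neither on one of them nor next to one. In the 3,5-difluorophenyl member, that furan carbon bears a phenyl ring directly, with a fluorine on each meta position. In the benzyl member, it bears a methylene group, and the methylene bears an unsubstituted phenyl ring.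

Each member gives carbon dioxide and a nitrile sulfide whose furan keeps its group.

Both members' barriers are counted from the reactant at its lowest located minimum; at 1.0 kcal/mol or less a gap counts as too close to call; the kind of energy and the medium stay the same throughout: electronic energy, in the gas phase; each structure is the one optimised at B3LYP-D3(BJ)/def2-SVP, whatever the level of its energy.

The 3,5-difluorophenyl member's barrier stands at 42.8 kcal/mol and the benzyl member's at 41.8 kcal/mol at M06-2X/def2-TZVP: the two lie 1.0 kcal/mol apart, too close to call.

At ωB97M-V/def2-TZVP, the 3,5-difluorophenyl member has a barrier of 43.9 kcal/mol and the benzyl member one of 42.7 kcal/mol: the two lie 1.2 kcal/mol apart, and the benzyl member has the lower barrier.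

The 3,5-difluorophenyl member's barrier moves by +1.1 kcal/mol from M06-2X/def2-TZVP to ωB97M-V/def2-TZVP, the benzyl member's by +0.9 kcal/mol; taken as the benzyl member's barrier less the 3,5-difluorophenyl member's, the gap is -1.0 kcal/mol at M06-2X/def2-TZVP and -1.2 kcal/mol at ωB97M-V/def2-TZVP, a move of 0.2 kcal/mol.

Taking the counted pairs of the class together, 189 pairs of 157 reactions, 1.1 kcal/mol is the median size of a barrier's move and 0.1 kcal/mol that of a gap's; eight of ten gaps move by 0.3 kcal/mol or less; of the 97 pairs whose gap is called at M06-2X/def2-TZVP, the order at ωB97M-V/def2-TZVP is the same in 96, the reverse in none and too close to call in 1; the count takes in this pair too.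

Where a further pair of the class comes in, the estimate of the gap at ωB97M-V/def2-TZVP is the gap at M06-2X/def2-TZVP, to within 0.3 kcal/mol in eight cases of ten; a single barrier is another matter: its median move, 1.1 kcal/mol, is at least twice the gap's, 0.1 kcal/mol; what is counted is what the change of level does to a pair's gap, not the error of either level.

This pair's gap moves by 0.2 kcal/mol, within the allowance of 0.3 kcal/mol; the order of the two is too close to call at M06-2X/def2-TZVP and called at ωB97M-V/def2-TZVP, with the benzyl member the lower.

How often such an estimate holds was counted on some computed cases of the class; for further cases it may hold less often.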